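Notes to self on the hydroxyl shift in `C/[C:3](O)=[C:2](/N)[CH2:1][OH:9]`. The forecaster thought of a shift of a hydroxyl group from one terminus of a three-carbon frame to the other. It pictured a bridged transition state with O9 partly bound to both C1 and C3 at once. The forecaster judged such a shift to be geometrically awkward and electronically disfavoured, so a high barrier was expected.

What I can read off the drawings myself, from `C/[C:3](O)=[C:2](/N)[CH2:1][OH:9]>>C[C:3](O)([OH:9])[C:2](N)=[CH2:1]`: C1-O9 breaks and C3-O9 forms. C3-C2 drops to a single bond, and C1-C2 rises to a double bond. C3 carries a methyl group and a hydroxyl group, C2 carries the amino group. The reacting atoms C1, C2, C3 and O9 make a ring of four atoms at the transition state. The product `[CH2:1]=[C:2](N)[C:3](C)(O)[OH:9]` has two hydroxyl groups on C3 and a methylene group at C1.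

Back to the forecast. The forecaster reasoned that the substituents would soften the barrier somewhat. It thought that O9 could carry a good deal of negative charge while the carbon frame would take on cation character. The forecaster argued that the hydroxyl and methyl groups on C3 should stabilise positive charge at the carbon that receives O9. The amino group on C2 was expected to help to a smaller degree. The barrier should therefore come out below that of an unsubstituted allyl alcohol, in the forecaster's view. The forecaster judged the two sides close in energy and the bridge nearly symmetric, so it concluded that the transition state would be central. The breaking bond was expected to be stretched, and the forming bond was expected to be only slightly longer than that.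

Now the calculation, geometry before energies. The saddle point shows lengths of 2.41 Å for C3-O9 and 2.30 Å for C1-O9 at the transition state. For what follows, charges are IAO charges and bond orders are Wiberg bond orders in the IAO basis, at B3LYP-D3(BJ)/def2-SVP on the data set's geometries. The bridge to oxygen has C3-O9 with a bond order of 0.26 at the transition state and C1-O9 with a bond order of 0.33. In the carbon frame the calculation gives C3-C2 with a bond order of 1.23 and C1-C2 with a bond order of 1.58. On how far each bond to oxygen has come: C3-O9 has made 26% of its change in bond order, and C1-O9 has made 66% of its change in bond order. For the pair, the two forming and breaking bonds have made 46% of their change in bond order on average. On the charge picture, the calculation gives a charge of -0.81 e on O9, a charge of 0.37 e on C3 and a charge of -0.17 e on C1.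

Energies next. Convention for these notes: the level is B3LYP-D3/TZVP in the gas phase and the energies are given in electronic energy, unless something else is named; a barrier is counted from the reactant as the data set optimised it on its own. Bond orders and charges are ours, at B3LYP-D3(BJ)/def2-SVP on the geometries of the RGD1 data set; the energies are that set's own, at B3LYP-D3/TZVP; the set assigned the saddle point to this reaction with a trained classifier, and it reports no path followed from it at a DFT level. The calculation gives a barrier in electronic energy at B3LYP-D3/TZVP in the gas phase (above the reactant as the data set optimised it on its own) that comes to 49.3 kcal/mol. Between the two sides it gives a -11.0 kcal/mol reaction energy in electronic energy at B3LYP-D3/TZVP in the gas phase (between the molecules of the two sides, each as the data set optimised it on its own). At this level the calculation puts the two sides further apart in energy than the forecaster judged, with the product lower. For the way back it gives a reverse barrier in electronic energy at B3LYP-D3/TZVP in the gas phase (above the product as the data set optimised it on its own) that comes to 60.4 kcal/mol.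

Verdicts, item by item. On the barrier: the blind forecast of 45.0 kcal/mol for the barrier in electronic energy at B3LYP-D3/TZVP in the gas phase (above the reactant as the data set optimised it on its own) lies 4.3 kcal/mol under the calculated value. On the forming bond: the blind forecast of 2.04 Å for C3-O9 at the transition state is 0.37 Å shorter than the calculated value. On the breaking bond: the forecast of 1.98 Å for C1-O9 is 0.32 Å shorter than the calculated value. On the position of the saddle point: the blind forecast that the transition state would be central holds: this is a central transition state.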